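Let us put the two molecules side by side on the board, `C[CH:4]=[C:6](O)O` and `C=[CH:2][O:3]N`. In the one, C4 carries a methyl group and a hydrogen and is double-bonded to C6, and C6 bears two hydroxyl groups. In the other, C2 is the inner carbon of a vinyl group and is attached to O3, which in turn holds an amino group. The product is `C=[CH:2][CH:4](C)[C:6](O)(O)[O:3]N`.

Reading across the arrow, we see what has to happen. C4-C2 forms and C6-O3 forms. C2-O3 breaks. C6-C4 drops to a single bond. The vinyl group ends up on C4, and the oxygen with its amino group ends up on C6, next to the two hydroxyl groups. At the saddle point the reacting atoms C2, O3, C6 and C4 form a ring of four atoms.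

The geometries we work with, the saddle point and the minima on both sides of it, were optimised at B3LYP-D3(BJ)/def2-SVP; each of the three remaining levels is a single point on those structures. How high is this barrier, and how does the number differ when we change the level? Before any energy goes on the board we fix our convention: barriers are counted from the separated molecules; unless something else is named they are given in electronic energy, in the gas phase, at B3LYP-D3(BJ)/def2-SVP.

We take the shifts one by one, starting with the nearest neighbour by name. Going from B3LYP-D3(BJ)/def2-SVP to B3LYP/def2-SVP//B3LYP-D3(BJ)/def2-SVP, in electronic energy in the gas phase, raises the barrier, counted from the separated molecules, by 6.4 kcal/mol. Next we change the level and its basis set in one go: going from B3LYP-D3(BJ)/def2-SVP to M06-2X/def2-TZVP//B3LYP-D3(BJ)/def2-SVP, in electronic energy in the gas phase, raises the barrier, counted from the separated molecules, by 9.3 kcal/mol. For the remaining level, going from B3LYP-D3(BJ)/def2-SVP to ωB97M-V/def2-TZVP//B3LYP-D3(BJ)/def2-SVP, in electronic energy in the gas phase, raises the barrier, counted from the separated molecules, by 7.1 kcal/mol.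

Now we write the barriers themselves underneath, in the same order of levels: the barrier in electronic energy above the separated molecules in the gas phase, always with the saddle point and the minima on both sides as optimised at B3LYP-D3(BJ)/def2-SVP, comes to 47.3 kcal/mol at B3LYP-D3(BJ)/def2-SVP, 53.8 kcal/mol at B3LYP/def2-SVP, 56.6 kcal/mol at M06-2X/def2-TZVP and 54.5 kcal/mol at ωB97M-V/def2-TZVP.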